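In the reactant `N#Cc1cccc([C@H:4]2[CH2:9][CH:8]=[N:2]2)c1`, C4 carries one hydrogen and an aryl group, and that aryl group bears a cyano group meta to C4. C4 is also the one stereocentre of the structure as drawn. The other two neighbours of C4 are N2 and C9. The ring that holds them has four members, three carbons and one nitrogen. C9 is a methylene group between C4 and C8, while C8 has one hydrogen and a double bond to N2. N2 carries no hydrogen, and the aryl group on C4 is the one substituent on the ring.

Set beside this the product `N#Cc1cccc(/[CH:4]=[N:2]\[CH:8]=[CH2:9])c1`. It is an open chain of C4, N2, C8 and C9, with the aryl group still on C4 and a vinyl group on N2. The drawing places the aryl and vinyl groups on the same side of the double bond between C4 and N2. The two structures are isomers, and every hydrogen stays on its carbon. C4-C9 breaks, and it is the one bond that does; none forms. C8-N2 drops to a single bond. N2-C4 rises to a double bond. C8-C9 rises to a double bond. The cyano group and the aryl group stand unchanged on both sides of the arrow, and C4 is no longer a stereocentre in the product. The drawings end there: they show the two minima and give no height for what lies between them. How high is the saddle point of this ring opening?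

Energies are electronic, at B3LYP-D3(BJ)/def2-SVP; the barrier is counted from the minimum at the reactant end of the path; each number in a solvent rests on single points at the gas-phase geometries and is set against the gas phase; 0.5 kcal/mol or less counts as about the same. The calculation finds for this ring opening a barrier of 34.8 kcal/mol in the gas phase. In acetonitrile the conductor-like model leaves the barrier unchanged to the tenth of a kcal/mol and SMD raises it by 1.0 kcal/mol: the first counts as about the same as in the gas phase. In toluene the conductor-like model leaves the barrier unchanged to the tenth of a kcal/mol and SMD raises it by 1.1 kcal/mol: the first counts as about the same as in the gas phase. Between the two solvents in the conductor-like model the barrier differs by 0.0 kcal/mol, which counts as about the same. Charges are IAO charges. The labelled atoms are C4, the ring carbon with the aryl group; N2, the ring nitrogen; C8, the ring carbon with one hydrogen; and C9, the methylene carbon; at them C4-C9 breaks, C8-N2 drops to a single bond, N2-C4 rises to a double bond and C8-C9 rises to a double bond. Signs aside, the labelled atoms bear about as much charge at the transition state as at the reactant end of the path. In every 100 steps computed alike whose labelled atoms bear about as much charge, signs aside, at the transition state, acetonitrile in the conductor-like model lowers the barrier in 48, raises it in 17 and leaves it about the same in 35: this step belongs to the 35 with about the same barrier; in SMD acetonitrile raises this step's barrier.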